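Start with what sits around the two carbons bonded to sulfur in `C[C@@H:1]1[CH:2]=[C:7](Oc2ccccc2)[CH2:5][S:9]1(=O)=O`. C1 carries a methyl group and one hydrogen, and it is a stereocentre as drawn. C5 is a methylene carbon with two hydrogens. S9 carries two oxygens, each drawn with a double bond. Next to C1 stands C2, which has one hydrogen, and next to C5 stands C7, which bears a phenoxy group, an oxygen joined to a phenyl ring. C2 and C7 share the double bond of the ring. The ring has five atoms: C1, C2, C7, C5 and S9. The whole change as drawn is `C[C@@H:1]1[CH:2]=[C:7](Oc2ccccc2)[CH2:5][S:9]1(=O)=O>>C/[CH:1]=[CH:2]\[C:7](Oc1ccccc1)=[CH2:5].O=[S:9]=O`. The step drawn here, read from left to right, is a cheletropic loss of sulfur dioxide from a 3-sulfolene to a diene. The right-hand side holds two separate molecules. One is the open-chain diene `C/[CH:1]=[CH:2]\[C:7](Oc1ccccc1)=[CH2:5]`, with the four labelled carbons in a row, C1, C2, C7 and C5, the methyl group at the C1 end, the phenoxy group on C7 and a terminal methylene at C5. The other is sulfur dioxide, `O=[S:9]=O`, which is S9 with two oxygens and no carbon neighbour. Two bonds break, C1-S9 and C5-S9, and the ring opens with them. No pair of atoms that is unbonded on the left becomes bonded on the right. Among the carbons, the double bonds are redrawn: C1-C2 rises to a double bond, C7-C5 rises to a double bond, and C2-C7 drops to a single bond. The methyl group and C7 are drawn cis on the new double bond at C1, and C1 is no stereocentre on the product side. The energies are electronic, in the gas phase; by reaction energy is meant the difference between the separate, relaxed molecules of the two sides; only the level of the energy changes: the geometries are those of B3LYP-D3(BJ)/def2-SVP. At M06-2X/def2-TZVP this step's reaction energy is 17.9 kcal/mol; at ωB97M-V/def2-TZVP it is 18.4 kcal/mol; that is a shift of +0.5 kcal/mol. Over 493 counted steps of this class, the median shift is +0.8 kcal/mol, with eight of ten between +0.4 kcal/mol and +1.5 kcal/mol; this step, one of those counted, lies inside that span. With a further step of this class in hand, add 0.8 kcal/mol to the value at M06-2X/def2-TZVP, and the result estimates its reaction energy at ωB97M-V/def2-TZVP, usually to within 0.7 kcal/mol, that span's farthest reach from its median; that margin is on the change of level alone. This step by the rule: 17.9 kcal/mol plus 0.8 kcal/mol comes to 18.7 kcal/mol, where ωB97M-V/def2-TZVP gives 18.4 kcal/mol; the difference, 0.3 kcal/mol, is inside the margin.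

How often such an estimate holds was counted on some computed cases of the class; for further cases it may hold less often.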